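`COc1ccccc1[C:5]1=[CH:1][O:8][C:7]1(C)C`

Two methyl groups sit on C7, and an aryl ring with a methoxy group ortho to its point of attachment sits on C5, in the step drawn as `COc1ccccc1[C:5]1=[CH:1][O:8][C:7]1(C)C>>COc1ccccc1[C:5]([CH:1]=[O:8])=[C:7](C)C`. The step drawn here, read from left to right, is a four-electron ring opening of a 2H-oxete.

What does the reactant look like? It is a four-membered ring of C1, C5, C7 and O8. C1 bears one hydrogen and is joined to C5 by the double bond of the ring and to O8 by a single bond, and O8 is joined to C7. C7 is in turn joined to C5 by a single bond.

What does the product look like? It is open-chain: C1 and O8 now make up an aldehyde group on C5, and C5 is linked to C7 by a double bond. Neither molecule carries a formal charge.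

Which bonds change? O8-C7 breaks, and no new bond forms between atoms that were apart. O8-C1 rises to a double bond. C5-C7 rises to a double bond. C1-C5 drops to a single bond.

As its zero a barrier has the reactant at its lowest located minimum; every barrier here is an electronic energy at B3LYP-D3(BJ)/def2-SVP; the structures are the gas-phase ones throughout, and a solvent model is laid on them in single-point calculations. This step's barrier is 24.1 kcal/mol in the gas phase and 22.4 kcal/mol in a conductor-like polarizable continuum model of acetonitrile, a shift of -1.7 kcal/mol with the change of medium. In the class as counted, 318 steps, the median shift of the barrier is -1.7 kcal/mol; eight of ten lie between -2.4 kcal/mol and -0.8 kcal/mol; this step is one of the counted; it lies within that span. If a further step of this class is in question, the class's rule gives that step's barrier in the conductor-like model of acetonitrile as the one in the gas phase less 1.7 kcal/mol, in most cases within 0.9 kcal/mol, the span's greatest distance from the median; the margin is on the shift alone, not on how true the continuum model is; more than half of the median shift is margin here (0.9 kcal/mol of 1.7 kcal/mol): the direction carries to a further step, the size much less so. Put to this step, the rule gives 24.1 kcal/mol less 1.7 kcal/mol, or 22.4 kcal/mol: to the tenth the barrier computed in the conductor-like model of acetonitrile; with nothing taken off the gap would be 1.7 kcal/mol.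

How often such an estimate holds was counted on some computed cases of the class; for further cases it may hold less often.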